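Question: for the addition of `C=NOC` to `CCC(=O)O` that gives `C=NOC(O)(CC)OC`, estimate from the structures the barrier, the two nitrogen-oxygen distances at the saddle point and the position of the transition state, then set each estimate beside the calculation.

The forecaster thought at once of an insertion of the acid carbonyl group into the nitrogen-oxygen bond of the oxime ether. The labelled reaction is `C=[N:6][O:9]C.CC[C:4](O)=[O:8]>>C=[N:6][O:8][C:4](O)(CC)[O:9]C`. Read off the drawn structures, C4-O9 forms, O8-N6 forms and O9-N6 breaks, while C4-O8 drops to a single bond. The reacting atoms C4, O8, N6 and O9 form a ring of four atoms at the transition state.

The forecaster reasoned that nothing activates this exchange. In the forecaster's view the acid carbonyl carbon should be a poor electrophile, because the hydroxyl group would donate into it. The carbonyl oxygen was thought to be a weak nucleophile. The forecaster argued that the imine nitrogen would not readily take up a further electron pair, and that its lone pair would repel both oxygens. The weakness of the bond between nitrogen and the methoxy oxygen was expected to help somewhat, but the forecaster judged that a four-centre exchange of this kind should cost a great deal. The guessed barrier followed from that reasoning.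

For the geometry, the forecaster pictured the nitrogen sitting between the two oxygens. Both contacts to nitrogen were expected to be strongly stretched beyond an ordinary single bond. The forecaster expected the forming contact to be the slightly longer of the two. For the position, the forecaster reasoned that one oxygen replaces another at nitrogen in a nearly symmetric exchange, and that the step should cost only a moderate amount of energy. The forecaster concluded that the transition state would be central.

Bond orders (Wiberg, IAO basis) and IAO charges are ours, at B3LYP-D3(BJ)/def2-SVP on the geometries of the RGD1 data set. The saddle point and the energies are that set's own: electronic energies at B3LYP-D3/TZVP in the gas phase, each side as the set optimised it, each molecule on its own. The set assigned the saddle point to this reaction with a trained classifier, and it reports no path followed from it at a DFT level.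

The geometry comes before the energies. For the breaking bond, the optimised saddle point has O9-N6 measuring 1.98 Å at the transition state. On that distance: the forecast of 1.92 Å for O9-N6 came out 0.06 Å too short, which counts as a hit. The forming contact to nitrogen appears as O8-N6 measuring 2.12 Å. The forecast of 1.98 Å for O8-N6 came out 0.14 Å too short, which counts as a hit. The two compare as follows: O8-N6 at the transition state, 2.12 Å, is longer than O9-N6, 1.98 Å. The third changing distance of the ring is C4-O9 measuring 1.64 Å at the transition state.

The bond orders say how far each bond has come. At the carbon: C4-O9 has made 62% of its change in bond order. At the nitrogen, O9-N6 has made 57% of its change in bond order, and O8-N6 has made 35% of its change in bond order. The carbonyl bond shows up as C4-O8 with a bond order of 1.29. Over the ring, the three forming and breaking bonds have made 51% of their change in bond order on average, and the analysis assigns a synchronicity of 0.84 at the transition state. As to where the saddle point lies, the blind forecast that the transition state would be central holds: this is a central transition state.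

Now the energies. Between the two sides the calculation finds a reaction energy of 7.4 kcal/mol. The back reaction has a reverse barrier of 57.6 kcal/mol above the product. In the forward direction the computed result is a barrier of 65.0 kcal/mol above the separate reactants. Against this figure, the blind forecast of 76.0 kcal/mol for the barrier came out 11.0 kcal/mol too high.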